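`[CH:5]#[CH:3].COc1ccc([S:4][OH:6])cc1`

Read the drawing with suspicion before anything else. S4 bears the aryl ring, whose methoxy group stands para to it, and S4 also bears O6, with H6 on O6. C3 and C5 are joined by a triple bond, and each carries one hydrogen and nothing else. The whole step as drawn: `[CH:5]#[CH:3].COc1ccc([S:4][OH:6])cc1>>COc1ccc([S@:4]([CH:3]=[CH2:5])=[O:6])cc1`. As drawn, from left to right, this step is a syn addition of a sulfenic acid to an alkyne over five centres, giving the vinyl sulfoxide. Two bonds form, C5-H6 and C3-S4, and O6-H6 breaks.

The forecaster reasoned that the methoxy group would push electron density toward a nucleophilic S4. It expected C3-S4 to begin forming well before the proton was handed over. The forecaster thought the proton transfer to C5 would need the most reorganization, so it expected O6-H6 to break behind the transition state. The forecaster concluded that the path would run in two stages: sulfur attack and then hydrogen shift. The transition state should lie central, with a partly formed sulfur-carbon bond and the proton still mostly on oxygen. The forecaster reasoned that the triple bond would have to be distorted, while the electron-rich sulfur and the new sulfur-oxygen double bond should relieve the cyclic transition state.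

Claims need numbers, and numbers need their terms. Barriers are counted from the complex of the two partners; unless something else is named they are given in electronic energy, in the gas phase, at B3LYP-D3(BJ)/def2-SVP. By bond order is meant the Wiberg bond order in the IAO basis, by charge the IAO charge.

How far is H6 from C5 at the first point of the path, and how far is S4 from C3? 1% into the stretch of the path in which the bonds change, the electronic energy at B3LYP-D3(BJ)/def2-SVP in the gas phase stands at 4.7 kcal/mol above the complex of the two partners; C5-H6 is 1.93 Å long (bond order 0.06), C3-S4 is 2.82 Å long (0.07), O6-H6 is 0.99 Å long (0.79).

Where does the transition state lie? The transition state comes at 50% of the stretch of the path in which the bonds change. For its place by bond order, the blind forecast that the transition state would be central does not hold: the three forming and breaking bonds have made 39% of their change in bond order at the transition state, on average: by that measure (under 40% early, over 60% late) it is early; where it lies on the way, in per cent of the stretch, is another measure.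

Does C3-S4 change before O6-H6? The blind forecast that C3-S4 would change before O6-H6 along the path stays open: the calculation does not settle it. Where on the stretch does each of the three bonds reach the midpoint of its change? C3-S4 reaches half of its change at 53% of the stretch of the path in which the bonds change; C5-H6 reaches half of its change at 54% of that stretch; O6-H6 reaches half of its change at 54% of that stretch. And what of O6-H6 against C5-H6 at the saddle point? O6-H6 and C5-H6 are about equally far along at the transition state. How many stages does the path run in? The blind forecast that the path would run in two stages does not hold: the path has a single stage.

How high is that transition state? The calculation gives a barrier in electronic energy above the complex of the two partners at ωB97M-V/def2-TZVP//B3LYP-D3(BJ)/def2-SVP in the gas phase that comes to 18.4 kcal/mol. Beside it stands a barrier in electronic energy above the complex of the two partners at B3LYP-D3(BJ)/def2-SVP in the gas phase that comes to 14.7 kcal/mol. The blind forecast of 22.0 kcal/mol for the barrier in electronic energy above the complex of the two partners at B3LYP-D3(BJ)/def2-SVP in the gas phase came out 7.3 kcal/mol too high.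

What is left of O6-H6 on the far side of the saddle point, and what has become of C3-S4? 77% into the stretch of the path in which the bonds change, the electronic energy at B3LYP-D3(BJ)/def2-SVP in the gas phase stands at 2.5 kcal/mol below the complex of the two partners; C5-H6 is 1.11 Å long (bond order 0.84), C3-S4 is 2.19 Å long (0.67), O6-H6 is 1.74 Å long (0.09). At 77% of that stretch the path is not yet at its end: the energy there lies 17.4 kcal/mol above the minimum at the product end of the path. The calculation finds a reaction energy in electronic energy between the minima at the two ends of the path at B3LYP-D3(BJ)/def2-SVP in the gas phase that comes to -19.9 kcal/mol.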